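Let us put the two structures on the board, `C/N=[C:2](/C)[C:4](=[C:1](C)C)[NH2:8]` on the left and `C/N=[C:2](/C)[C:1](C)(C)[C-:4]=[NH2+:8]` on the right, and begin where the forecaster began. The forecaster pictured a shift of the imine carbon from one end of the enamine double bond to the other. It reasoned that the trigonal migrating carbon could bridge both ends at once, so that the transition state would be a tight triangle.

What we can read off the drawings ourselves is plain enough. In the reactant C2 is bonded to C4, and C4 carries the amino nitrogen N8 and a double bond to C1, which bears two methyl groups. In the product C2 is bonded to C1. So C2-C1 forms and C4-C2 breaks, and the three reacting atoms make a ring of three at the saddle point. The product is drawn with a negative formal charge on C4 and a positive one on N8.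

Now the forecaster's energetics. The forecaster judged that the reactant would profit from conjugation between its amino and imine groups (mistakenly, since both sit on C4 and are only cross-conjugated), and that the product would give this up. It reasoned that separated charges should cost energy where there is no medium around the molecule. From this it expected a product lying above the reactant, and it expected a late transition state that would look like that product. The forecaster inferred that the forming bond should be the shorter of the two at that point. For the barrier, the forecaster argued that it would have to exceed the reaction energy. It thought such a carbon shift should be difficult where no cation pulls it along, and it thought the amino group on C4 would help with the developing negative charge.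

We turn to the geometry. The calculation gives, for the triangle, C2-C1 at 1.92 Å and C4-C2 at 1.89 Å at the transition state. Before we speak of bond orders, a word on what they are: the bond orders are of Wiberg's kind, in the IAO basis and the charges are IAO charges, at B3LYP-D3(BJ)/def2-SVP on the data set's geometries. The calculation gives a bond order of 0.48 for C2-C1 at the transition state and a bond order of 0.47 for C4-C2. On how much of its change each has made: C2-C1 stands at 51% of its change in bond order, and C4-C2 stands at 53% of its change in bond order. The two bonds around C4 that stay in place show a bond order of 1.35 for C4-N8 and a bond order of 1.29 for C4-C1. The calculation also gives a synchronicity of 0.98 at the transition state. For the charges in the triangle it gives -0.15 e on C4 at the transition state, 0.18 e on C2 and 0.03 e on C1.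

Next we need energies, and a convention for them: energies are given in electronic energy at B3LYP-D3/TZVP in the gas phase, unless something else is named, and a barrier is counted from the reactant as the data set optimised it on its own. Bond orders and charges are ours, at B3LYP-D3(BJ)/def2-SVP on the geometries of the RGD1 data set; the energies are that set's own, at B3LYP-D3/TZVP; the set assigned the saddle point to this reaction with a trained classifier, and it reports no path followed from it at a DFT level. For the forward direction the calculation gives a barrier in electronic energy at B3LYP-D3/TZVP in the gas phase (above the reactant as the data set optimised it on its own) that comes to 64.2 kcal/mol. Between the two sides it gives a reaction energy of 41.8 kcal/mol in electronic energy at B3LYP-D3/TZVP in the gas phase (between the molecules of the two sides, each as the data set optimised it on its own). For the way back it gives a 22.3 kcal/mol reverse barrier in electronic energy at B3LYP-D3/TZVP in the gas phase (above the product as the data set optimised it on its own).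

Now we go through the items one at a time. On the forming bond: the blind forecast of 1.95 Å for C2-C1 at the transition state came out 0.03 Å too long, which counts as a hit. On the breaking bond: the forecast of 2.05 Å for C4-C2 came out 0.16 Å too long. On the place of the saddle point between the two sides: the blind forecast that the transition state would be late does not hold: the saddle point is central. On the barrier: the blind forecast of 45.0 kcal/mol for the barrier in electronic energy at B3LYP-D3/TZVP in the gas phase (above the reactant as the data set optimised it on its own) came out 19.2 kcal/mol too low.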